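`[N-:9]=[N+:4]=[O:6].COC(OC)[C:7]1=[CH:2]CCC1`

Start with the ring of five atoms in which the bonds change: O6, N4, N9, C2 and C7. Here is the reaction as drawn, `[N-:9]=[N+:4]=[O:6].COC(OC)[C:7]1=[CH:2]CCC1>>COC(OC)[C@@:7]12CCC[C@@H:2]1[N:9]=[N:4][O:6]2`.

As drawn, from left to right, this step is a 1,3-dipolar cycloaddition of nitrous oxide to an alkene.

Now read the structures with me. On the left you have a chain of three atoms, N9, N4 and O6, with N4 in the middle. N9 carries the formal negative charge, N4 carries the formal positive charge, and both links of the chain are drawn double. Beside it stands `COC(OC)[C:7]1=[CH:2]CCC1`, a carbon ring of five members. Its one ring double bond joins C7 and C2. C7 carries the side group, a carbon with two methoxy groups on it, and C2 carries a hydrogen.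

You can see what has to happen from the two sides of the arrow. Two bonds form, O6-C7 and N9-C2. C7-C2 drops to a single bond, and O6-N4 drops to a single bond. The product, `COC(OC)[C@@:7]12CCC[C@@H:2]1[N:9]=[N:4][O:6]2`, holds two rings of five members that share one bond. The shared bond is C7-C2. In the drawn product, N9-N4 is a double bond, C7 carries O6 and the side group, and C2 carries N9 and its hydrogen.

Throughout, energies are given in electronic energy at B3LYP-D3(BJ)/def2-SVP in the gas phase and a barrier is counted from the complex of the two partners, unless something else is named. Also, bond orders are Wiberg bond orders in the IAO basis.

So how high is the climb to the transition state? The calculation gives a barrier of 25.7 kcal/mol at B3LYP-D3(BJ)/def2-SVP in the gas phase, in electronic energy, above the complex of the two partners. Right beside it stands a barrier of 29.8 kcal/mol at ωB97M-V/def2-TZVP//B3LYP-D3(BJ)/def2-SVP in the gas phase, in electronic energy, above the complex of the two partners.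

Where on the path does the transition state stand? 42% of the stretch of the path in which the bonds change lies before the transition state.

And how far have the two forming bonds come at that saddle point? At the transition state the two forming bonds stand, on average, at 38% of their change in bond order; under 40% counts as early and over 60% as late, so it is early; the per cent of the stretch measures something else, the place on the way. The path has a single stage.

Now turn to the atoms of the new bonds, O6 facing C7 and N9 facing C2. The point at 49% of the stretch of the path in which the bonds change has an electronic energy at B3LYP-D3(BJ)/def2-SVP in the gas phase of 25.1 kcal/mol above the complex of the two partners, with 2.07 Å for O6-C7 (bond order 0.36), 1.93 Å for N9-C2 (0.52).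

Stay with O6-C7 and N9-C2 for a second point. The point at 99% of that stretch has an energy of -2.0 kcal/mol, with 1.58 Å for O6-C7 (bond order 0.83), 1.51 Å for N9-C2 (0.95).

From the point at 99% of that stretch the energy has 4.4 kcal/mol yet to fall to the minimum at the product end of the path.

The step comes out with a -6.4 kcal/mol reaction energy at B3LYP-D3(BJ)/def2-SVP in the gas phase, in electronic energy, between the minima at the two ends of the path.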